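Which bonds change when these two molecules join, and how high is the barrier for it?

Begin with the groups on the reacting atoms, as the reaction is drawn: `Fc1ccccc1/[CH:6]=[S+:1]/[O-:5].CS[CH:2]=[CH2:4]>>CS[C@H:2]1[O:5][S:1][C@H:6](c2ccccc2F)[CH2:4]1`. On the left, C6 bears one hydrogen and a phenyl ring whose fluorine stands on the carbon next to the point of attachment. C6 is double-bonded to S1, and S1 carries O5. The drawing gives S1 a formal plus charge and O5 a formal minus charge. So the left-hand partner offers a chain of three atoms, C6, S1 and O5, whose two ends are C6 and O5.

On the right there are two carbons joined by a double bond. C2 bears one hydrogen and a methylthio group, and C4 is a methylene end. The sulfur of the methylthio group is a neighbour of the reacting carbon C2 and stays attached to it. That makes five reacting atoms in all, three from the left-hand partner and two from the right-hand one.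

Now go round the product. Its ring as drawn has five atoms: C2, O5, S1, C6 and C4, in that order. The end bearing the fluorophenyl ring has joined the methylene carbon, and the oxygen end has joined the carbon with the methylthio group. So C6-C4 forms and O5-C2 forms, two new bonds in the same step. C2 now carries both O5 and the methylthio sulfur, and S1 has two single bonds in the ring, to O5 and to C6. The formal charges on S1 and O5 are gone in the product as drawn, and C2 and C6 are both drawn with a defined configuration. At the saddle point the reacting atoms form a ring of five atoms, and its shape is exo.

Now for the height of the barrier. Each number in a solvent rests on single points at the gas-phase geometries, in electronic energy at B3LYP-D3(BJ)/def2-SVP, and is set against the gas phase; the barrier is counted from the complex of the two partners; up to 0.5 kcal/mol counts as about the same. The calculation gives a barrier of 13.0 kcal/mol in the gas phase. With the conductor-like model, acetonitrile lowers the barrier by 0.2 kcal/mol; toluene lowers it by 0.1 kcal/mol: both count as about the same as in the gas phase. With SMD, acetonitrile lowers the barrier by 0.9 kcal/mol; toluene lowers it by 0.6 kcal/mol. Between the conductor-like model and SMD the barrier differs most for acetonitrile: by 0.7 kcal/mol, SMD's being the lower. The charges are IAO charges. The labelled atoms are C6, S1 and O5 of the left-hand partner and C2 and C4 of the right-hand one; at them C6-C4 and O5-C2 form, C6-S1 and C4-C2 each drop to a single bond, and O5-S1 is drawn as a single line on both sides. The labelled atoms bear 0.43 e less charge, whatever its sign, at the transition state than at the reactant end of the path. Take 100 steps computed alike whose labelled atoms bear over 0.10 e less charge, signs aside, at the transition state: acetonitrile in the conductor-like model lowers the barrier in 31 of them, leaves it about the same in 35 and raises it in 34; this step is among the 35 with about the same barrier; in SMD acetonitrile lowers this step's barrier.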